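Study notes, amine oxide shift, formyl against cyclopropyl. Look at the drawing of the formyl member, `C[N+:2](C)([O-:1])[CH2:7]/[CH:5]=[CH:3]/C=O`. N2 carries two methyl groups, the negatively charged oxygen O1 and the methylene carbon C7. C7 is joined to C5, C5 is double-bonded to C3, and C3 bears the formyl group. The cyclopropyl member, `C[N+:2](C)([O-:1])[CH2:7]/[CH:5]=[CH:3]/C1CC1`, has the same chain with a cyclopropyl ring on C3. The formyl reaction as drawn is `C[N+:2](C)([O-:1])[CH2:7]/[CH:5]=[CH:3]/C=O>>C[N:2](C)[O:1][C@H:3](C=O)[CH:5]=[CH2:7]`. C3-O1 forms and C7-N2 breaks, while C5-C7 rises to a double bond and C3-C5 drops to a single bond. Note that the varied group stands right on C3, an atom that gains a bond.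

The forecaster pictured O1 as a nucleophile attacking C3. It reasoned, mistakenly, that the formyl group would leave C3 electron-poor and would take up the arriving electron density; in fact a formyl group on C3 makes the far carbon, C5, the electrophilic end of the double bond. The forecaster expected the cyclopropyl ring to do nothing for that density and thought it would make C3 less electrophilic. The forecaster concluded that the formyl member would have the lower barrier, and it guessed a figure for the gap.

Unless something else is named, barriers are counted from the reactant at its lowest located minimum and given in electronic energy, in the gas phase, at ωB97M-V/def2-TZVP//B3LYP-D3(BJ)/def2-SVP. The blind forecast that the formyl member would have the lower barrier does not hold: the barrier in electronic energy above the reactant at its lowest located minimum at ωB97M-V/def2-TZVP//B3LYP-D3(BJ)/def2-SVP in the gas phase for the cyclopropyl member, 20.1 kcal/mol, is lower than that for the formyl member, 24.4 kcal/mol. Set side by side, the barrier in electronic energy above the reactant at its lowest located minimum at ωB97M-V/def2-TZVP//B3LYP-D3(BJ)/def2-SVP in the gas phase of the formyl member lies 4.3 kcal/mol above that of the cyclopropyl member. The blind forecast of 3.0 kcal/mol for the gap by which the formyl member would lie below the other, both barriers taken in electronic energy above the reactant at its lowest located minimum at ωB97M-V/def2-TZVP//B3LYP-D3(BJ)/def2-SVP in the gas phase, came out 7.3 kcal/mol too large.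

Now the transition state of each member, one bond at a time. For the progress figures, by bond order is meant the Wiberg bond order in the IAO basis, at B3LYP-D3(BJ)/def2-SVP. The bond to ask about next is C3-O1, the one at the varied carbon. In length, C3-O1 at the transition state of the cyclopropyl member, 2.17 Å, is shorter than that bond at the transition state of the formyl member, 2.25 Å. In bond order, the share of its change in bond order that C3-O1 has made at the transition state of the cyclopropyl member, 30%, and that at the transition state of the formyl member, 26%, are about the same.

Then C7-N2, at the other end of the chain. C7-N2 at the transition state of the formyl member, 2.30 Å, is longer than that bond at the transition state of the cyclopropyl member, 2.18 Å, and the share of its change in bond order that C7-N2 has made at the transition state of the cyclopropyl member, 62%, is smaller than that at the transition state of the formyl member, 69%.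

Within each member, at the transition state of the formyl member, C7-N2 is further along than C3-O1; at the transition state of the cyclopropyl member, C3-O1 is less advanced than C7-N2. As for the place on the path, the transition state is central in both members. At the end of the step, the reaction energy in electronic energy between the reactant and the product, each at its lowest located minimum at ωB97M-V/def2-TZVP//B3LYP-D3(BJ)/def2-SVP in the gas phase for the cyclopropyl member, -12.3 kcal/mol, is lower than that for the formyl member, -7.8 kcal/mol. For comparison, the barrier in electronic energy above the reactant at its lowest located minimum at B3LYP-D3(BJ)/def2-SVP in the gas phase for the cyclopropyl member, 9.9 kcal/mol, and that for the formyl member, 10.5 kcal/mol, are about the same.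

Does the C7-N2 distance at the transition state go with the barrier in this pair?

In this pair the lower barrier in electronic energy above the reactant at its lowest located minimum at ωB97M-V/def2-TZVP//B3LYP-D3(BJ)/def2-SVP in the gas phase goes with the shorter C7-N2 distance at the transition state.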